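Exam question: how high is the barrier for the addition of ethene to `C/[N:8]=[N+:1](\C)[N-:2]C`, and what does the same saddle point give at each of the other levels?

Each of the three nitrogens of `C/[N:8]=[N+:1](\C)[N-:2]C` carries one methyl group: N8 at one end of the chain, N1 in the middle and N2 at the other end. N1 bears the formal positive charge and N2 the formal negative charge, and N8-N1 is drawn as a double bond. Ethene, `[CH2:5]=[CH2:9]`, carries hydrogen atoms and nothing else on C5 and C9. In the product `C[N:8]1[CH2:5][CH2:9][N:2](C)[N:1]1C`, N8-C5 and N2-C9 are new bonds. N8-N1 drops to a single bond, and C5-C9 drops to a single bond. The product is a ring of five atoms, three nitrogens and two carbons.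

At the saddle point the reacting atoms form a ring of five atoms. This saddle point and the minima on both sides were optimised at B3LYP-D3(BJ)/def2-SVP, and every other level here is a single point on those geometries. Two questions are open. How high is the barrier at the level of the optimisation? By how much does each single point differ from it?

Barriers are counted from the separated molecules; unless something else is named they are given in electronic energy, in the gas phase, at B3LYP-D3(BJ)/def2-SVP. The calculation gives a 14.2 kcal/mol barrier in electronic energy above the separated molecules at B3LYP-D3(BJ)/def2-SVP in the gas phase. For the reaction itself the result is a -32.4 kcal/mol reaction energy in electronic energy between the separate, relaxed molecules of the two sides at B3LYP-D3(BJ)/def2-SVP in the gas phase.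

What does the first single point give? This single point yields a 20.6 kcal/mol barrier in electronic energy above the separated molecules at B3LYP/6-31G(d)//B3LYP-D3(BJ)/def2-SVP in the gas phase. The reaction comes out with a -26.4 kcal/mol reaction energy in electronic energy between the separate, relaxed molecules of the two sides at B3LYP/6-31G(d)//B3LYP-D3(BJ)/def2-SVP in the gas phase. Going from B3LYP-D3(BJ)/def2-SVP to B3LYP/6-31G(d)//B3LYP-D3(BJ)/def2-SVP, in electronic energy in the gas phase, raises the barrier, counted from the separated molecules, by 6.4 kcal/mol.

The next single point keeps that basis set and changes the functional. Its result for the saddle point is a 13.4 kcal/mol barrier in electronic energy above the separated molecules at M06-2X/6-31G(d)//B3LYP-D3(BJ)/def2-SVP in the gas phase. For the reaction it is a -41.4 kcal/mol reaction energy in electronic energy between the separate, relaxed molecules of the two sides at M06-2X/6-31G(d)//B3LYP-D3(BJ)/def2-SVP in the gas phase. Going from B3LYP-D3(BJ)/def2-SVP to M06-2X/6-31G(d)//B3LYP-D3(BJ)/def2-SVP, in electronic energy in the gas phase, moves the barrier, counted from the separated molecules, by 0.8 kcal/mol, which counts as about the same.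

The remaining level has another functional and another basis set. Here the saddle point stands at a 15.8 kcal/mol barrier in electronic energy above the separated molecules at PBE0-D3(BJ)/def2-TZVP//B3LYP-D3(BJ)/def2-SVP in the gas phase. The two sides of the reaction are separated by a -34.2 kcal/mol reaction energy in electronic energy between the separate, relaxed molecules of the two sides at PBE0-D3(BJ)/def2-TZVP//B3LYP-D3(BJ)/def2-SVP in the gas phase. Going from B3LYP-D3(BJ)/def2-SVP to PBE0-D3(BJ)/def2-TZVP//B3LYP-D3(BJ)/def2-SVP, in electronic energy in the gas phase, raises the barrier, counted from the separated molecules, by 1.6 kcal/mol.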